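`C[C:2]1(C)[O:9][CH:6]=[C:7]1c1ccc(F)cc1`

Look at the ring first. C2 carries two methyl groups and is bonded to O9 and to C7. C7 carries a fluorophenyl group, with the fluorine opposite the point of attachment. C6 sits between C7 and O9 and carries one hydrogen. That makes a four-membered ring of one oxygen and three carbons, with the double bond drawn between C6 and C7.

Drawn out, the step is `C[C:2]1(C)[O:9][CH:6]=[C:7]1c1ccc(F)cc1>>C[C:2](C)=[C:7](c1ccc(F)cc1)[CH:6]=[O:9]`.

Reading across the arrow, O9-C2 breaks and the ring is gone. O9-C6 rises to a double bond, which gives an aldehyde at C6. C7-C2 rises to a double bond, which leaves the two methyl groups at one end of a new alkene and the aryl group and the aldehyde at the other. C6-C7 drops to a single bond.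

The step drawn here, read from left to right, is a four-electron ring opening of a 2H-oxete.

Anyone planning to make this ring and keep it has plain questions. How high is the barrier to this opening? How much energy lies between the ring and the open aldehyde? How far does each of those numbers differ from one level of theory to the next?

The saddle point and the minima on both sides were optimised at B3LYP-D3(BJ)/def2-SVP in the gas phase, and every other level here is a single point on those structures. Throughout, unless something else is named, barriers are counted from the reactant at its lowest located minimum and given in electronic energy, in the gas phase, at B3LYP-D3(BJ)/def2-SVP.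

For the opening itself, the calculation finds a barrier of 24.6 kcal/mol in electronic energy above the reactant at its lowest located minimum at B3LYP-D3(BJ)/def2-SVP in the gas phase. Another basis set on those structures brings a barrier of 24.1 kcal/mol in electronic energy above the reactant at its lowest located minimum at B3LYP-D3(BJ)/6-31G(d)//B3LYP-D3(BJ)/def2-SVP in the gas phase. A third basis set brings a barrier of 22.8 kcal/mol in electronic energy above the reactant at its lowest located minimum at B3LYP-D3(BJ)/def2-TZVP//B3LYP-D3(BJ)/def2-SVP in the gas phase. Changing over to another functional on that third basis set brings a barrier of 27.2 kcal/mol in electronic energy above the reactant at its lowest located minimum at PBE0-D3(BJ)/def2-TZVP//B3LYP-D3(BJ)/def2-SVP in the gas phase.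

Now the energy of the whole step, from the ring to the open aldehyde. The two end structures are separated by a reaction energy of -19.3 kcal/mol in electronic energy between the reactant and the product, each at its lowest located minimum at B3LYP-D3(BJ)/def2-SVP in the gas phase. In the same order of levels, next comes a reaction energy of -19.7 kcal/mol in electronic energy between the reactant and the product, each at its lowest located minimum at B3LYP-D3(BJ)/6-31G(d)//B3LYP-D3(BJ)/def2-SVP in the gas phase. Then there is a reaction energy of -20.3 kcal/mol in electronic energy between the reactant and the product, each at its lowest located minimum at B3LYP-D3(BJ)/def2-TZVP//B3LYP-D3(BJ)/def2-SVP in the gas phase. The list closes with a reaction energy of -15.5 kcal/mol in electronic energy between the reactant and the product, each at its lowest located minimum at PBE0-D3(BJ)/def2-TZVP//B3LYP-D3(BJ)/def2-SVP in the gas phase.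

Back to the barrier, level by level, on the same geometries. Taking the levels in the same order, going from B3LYP-D3(BJ)/def2-SVP to B3LYP-D3(BJ)/6-31G(d)//B3LYP-D3(BJ)/def2-SVP, in electronic energy in the gas phase, moves the barrier, counted from the reactant at its lowest located minimum, by 0.5 kcal/mol: the two values count as about the same. Next, going from B3LYP-D3(BJ)/def2-SVP to B3LYP-D3(BJ)/def2-TZVP//B3LYP-D3(BJ)/def2-SVP, in electronic energy in the gas phase, lowers the barrier, counted from the reactant at its lowest located minimum, by 1.8 kcal/mol. Finally, going from B3LYP-D3(BJ)/def2-SVP to PBE0-D3(BJ)/def2-TZVP//B3LYP-D3(BJ)/def2-SVP, in electronic energy in the gas phase, raises the barrier, counted from the reactant at its lowest located minimum, by 2.6 kcal/mol.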